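Start with the ring alkene as drawn, `FC(F)(F)[C:4]1=[CH:6]CCCC1`. The trifluoromethyl group sits on C4, one end of the ring double bond, and the other end, C6, carries a hydrogen. The partner is `[CH:7]#[N+:3][CH2-:5]`, with a methine end C7 and a methylene end C5 on either side of N3. For the trifluoromethyl member the whole change is drawn as `[CH:7]#[N+:3][CH2-:5].FC(F)(F)[C:4]1=[CH:6]CCCC1>>FC(F)(F)[C@:4]12CCCC[C@H:6]1[CH2:5][N:3]=[CH:7]2`. In the second member the alkene is `CCO[C:4]1=[CH:6]CCCC1`, and an ethoxy group stands on C4 in place of the trifluoromethyl group. Nothing else differs between the two. For the ethoxy member the drawing is `[CH:7]#[N+:3][CH2-:5].CCO[C:4]1=[CH:6]CCCC1>>CCO[C@@:4]12CCCC[C@@H:6]1[CH2:5][N:3]=[CH:7]2`. Two bonds form in each case, C7-C4 and C5-C6. The product carries a new five-membered ring fused to the six-membered ring. The group that was changed therefore sits directly on an atom that gains a bond.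

From these structures the forecaster reasoned that the nitrile ylide would act as a strong nucleophile through C5 and would seek out an electron-poor alkene. It reasoned that the ethoxy group would push electron density onto C6 and give C5 a poor target. The forecaster expected the trifluoromethyl group to pull electron density from C6 and invite charge to flow from the ylide into the alkene. The forecaster expected the trifluoromethyl member to have the lower barrier and named a size for the gap.

Unless something else is named, an energy here is an electronic energy at ωB97M-V/def2-TZVP on geometries from B3LYP-D3(BJ)/def2-SVP in the gas phase and a barrier is counted from the separated molecules. The blind forecast that the trifluoromethyl member would have the lower barrier holds: the barrier in electronic energy above the separated molecules at ωB97M-V/def2-TZVP//B3LYP-D3(BJ)/def2-SVP in the gas phase for the trifluoromethyl member, 8.6 kcal/mol, is lower than that for the ethoxy member, 16.5 kcal/mol. As for the size of the gap, the blind forecast of 4.0 kcal/mol for the gap by which the trifluoromethyl member would lie below the other, both barriers taken in electronic energy above the separated molecules at ωB97M-V/def2-TZVP//B3LYP-D3(BJ)/def2-SVP in the gas phase, came out 3.9 kcal/mol too small. Put as one figure, the barrier in electronic energy above the separated molecules at ωB97M-V/def2-TZVP//B3LYP-D3(BJ)/def2-SVP in the gas phase of the ethoxy member lies 7.9 kcal/mol above that of the trifluoromethyl member. The barrier in electronic energy above the separated molecules at B3LYP-D3(BJ)/def2-SVP in the gas phase for the ethoxy member, 13.6 kcal/mol, is higher than that for the trifluoromethyl member, 5.6 kcal/mol. At the product end of the step, the reaction energy in electronic energy between the separate, relaxed molecules of the two sides at ωB97M-V/def2-TZVP//B3LYP-D3(BJ)/def2-SVP in the gas phase for the ethoxy member, -68.9 kcal/mol, is higher than that for the trifluoromethyl member, -73.8 kcal/mol.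

Now the two transition states, one bond at a time. C7-C4 is the new bond at the changed carbon, and C5-C6 is the one next door. Charges are IAO charges and bond orders are Wiberg bond orders in the IAO basis, at B3LYP-D3(BJ)/def2-SVP. The transition state is early in both members. Looking at the two new bonds in each member, C5-C6 and C7-C4 are about equally far along at the transition state of the trifluoromethyl member, and C5-C6 and C7-C4 are about equally far along at the transition state of the ethoxy member. The two members are about the same in the share of its change in bond order that C7-C4 has made, the share of its change in bond order that C5-C6 has made and the charge on C5, all at the transition state.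

What does the changed group do to the charge on its own carbon? The charge on C4 at the transition state of the trifluoromethyl member, -0.06 e, is more negative than that at the transition state of the ethoxy member, 0.20 e. At the other end of that forming bond, the charge on C7 at the transition state of the trifluoromethyl member, -0.10 e, is more positive than that at the transition state of the ethoxy member, -0.16 e. That leaves C6, the carbon that takes up C5. The charge on C6 at the transition state of the trifluoromethyl member, -0.17 e, is more positive than that at the transition state of the ethoxy member, -0.24 e.

Does the charge on C6 at the transition state go along with the barrier here?

In this pair the lower barrier in electronic energy above the separated molecules at ωB97M-V/def2-TZVP//B3LYP-D3(BJ)/def2-SVP in the gas phase goes with the less negative charge on C6 at the transition state.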